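`C[C@@H:9]1[C:2](c2ccccc2F)=[CH:1][CH2:3][S:8]1(=O)=O`

A: Two bonds have to break, C9-S8 and C3-S8. The ring of `C[C@@H]1C(c2ccccc2F)=CCS1(=O)=O` has five members. With its labels it is `C[C@@H:9]1[C:2](c2ccccc2F)=[CH:1][CH2:3][S:8]1(=O)=O`, and S8 leaves with its two oxygens as `O=S=O`.

B: That takes care of the sulfur. What happens in the carbon chain that stays behind?

A: C9-C2 rises to a double bond, C1-C3 rises to a double bond, and C2-C1 drops to a single bond. The methyl group stays on C9, and the fluorophenyl group stays on C2.

B: If both paths share that list of bonds, where is the fork?

A: At the name of the alkene. The drawings of the starting ring differ in handedness at C9, `C[C@@H]1C(c2ccccc2F)=CCS1(=O)=O` against `C[C@H]1C(c2ccccc2F)=CCS1(=O)=O`, but these are just mirror images, and either enantiomer can take either path. One path is `C[C@@H:9]1[C:2](c2ccccc2F)=[CH:1][CH2:3][S:8]1(=O)=O>>C/[CH:9]=[C:2](/c1ccccc1F)[CH:1]=[CH2:3].O=[S:8]=O` and ends in the E-alkene. The other is `C[C@H:9]1[C:2](c2ccccc2F)=[CH:1][CH2:3][S:8]1(=O)=O>>C/[CH:9]=[C:2](\c1ccccc1F)[CH:1]=[CH2:3].O=[S:8]=O` and ends in the Z-alkene. Each gives a diene, `C=C/C(=C\C)c1ccccc1F` or `C=C/C(=C/C)c1ccccc1F`, beside the same sulfur dioxide.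

B: The two carbons on S8 differ as well. C9 carries a methyl group and one hydrogen, and C3 carries two hydrogens. So there are open questions. How far has each carbon-sulfur bond come at each transition state? How high is each barrier? And what separates the two transition states?

A: Take them in turn, beginning with how far the bonds have moved. The bond orders are of Wiberg's kind, in the IAO basis and the charges are IAO charges, at B3LYP-D3(BJ)/def2-SVP. In the optimised structures, the transition state is central in both paths. C3-S8 has made 60% of its change in bond order at the Z-alkene transition state, and C3-S8 has made 65% of its change in bond order at the E-alkene transition state.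

B: How high are the barriers on the two paths?

A: What follows is electronic energy at ωB97M-V/def2-TZVP on geometries from B3LYP-D3(BJ)/def2-SVP in the gas phase wherever nothing else is named, with each barrier counted from the reactant at its lowest located minimum. In the calculation, from the Z-alkene path to the E-alkene path the barrier in electronic energy above the reactant at its lowest located minimum at ωB97M-V/def2-TZVP//B3LYP-D3(BJ)/def2-SVP in the gas phase goes up by 5.6 kcal/mol, from 32.7 kcal/mol to 38.3 kcal/mol.

B: And the verdict on the two paths?

A: On that question, the Z-alkene path is favoured over the E-alkene path, of the paths computed.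

B: Now the transition states side by side. Where do they part?

A: Start with the common ground: the two paths are about the same in the share of its change in bond order that C9-S8 has made, the charge on C9 and the charge on C3, all at the transition state.

B: What about S8 itself, the atom that leaves both carbons?

A: The calculation has a charge of 1.51 e on S8 at the Z-alkene transition state beside a charge of 1.49 e on S8 at the E-alkene transition state.

B: Within the E-alkene path, how do the two carbon-sulfur bonds stand against each other?

A: At the E-alkene transition state, C3-S8 is further along than C9-S8.

B: Turn to the two ends of the reaction. What separates the reactant from the diene and sulfur dioxide on each path?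

A: The calculation says that the reaction energy in electronic energy between the separate, relaxed molecules of the two sides at ωB97M-V/def2-TZVP//B3LYP-D3(BJ)/def2-SVP in the gas phase on the Z-alkene path, 18.8 kcal/mol, is lower than that on the E-alkene path, 21.1 kcal/mol.

B: How far does the gap in barriers hang on the level?

A: A second pair of barriers stands beside the first: the barrier in electronic energy above the reactant at its lowest located minimum at B3LYP-D3(BJ)/def2-SVP in the gas phase on the Z-alkene path, 19.3 kcal/mol, is lower than that on the E-alkene path, 23.3 kcal/mol.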